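`CCC(=O)c1cccc[c:7]1[O:5]/[C:8](C)=[N:2]/C`

Let me start with what both reactions share. A benzene ring carries O5 at C7, and O5 is bonded to C8. C8 bears a methyl group and a double bond to N2, and N2 bears a methyl group of its own. On the ring carbon next to C7 sits a ketone. I write the step out once, for the propanoyl member: `CCC(=O)c1cccc[c:7]1[O:5]/[C:8](C)=[N:2]/C>>CCC(=O)c1cccc[c:7]1[N:2](C)[C:8](C)=[O:5]`. The ring carbon trades oxygen for nitrogen. C7-N2 forms. C7-O5 breaks. O5-C8 rises to a double bond. C8-N2 drops to a single bond. Those four changes belong to both reactions.

Now the one difference. In `CCC(=O)c1cccc[c:7]1[O:5]/[C:8](C)=[N:2]/C`, the propanoyl member, the ketone carries an ethyl group. In `C/[N:2]=[C:8](\C)[O:5][c:7]1ccccc1C(=O)C(F)(F)F`, the trifluoroacetyl member, it carries a trifluoromethyl group. I locate that group. It stands on the carbonyl carbon, on no reacting atom and on no neighbour of one. The path from C7 runs through the next ring carbon, then the carbonyl carbon, then reaches the group. Neither the ketone nor its group appears among the bonds that change.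

So what does this change do to the barrier? Does it reach the bonds at C7? Does it touch where the step ends?

The barrier comes now. Barriers are counted from the reactant at its lowest located minimum; unless something else is named they are given in electronic energy, in the gas phase, at ωB97M-V/def2-TZVP//B3LYP-D3(BJ)/def2-SVP. In the calculation, from the propanoyl member to the trifluoroacetyl member the barrier in electronic energy above the reactant at its lowest located minimum at ωB97M-V/def2-TZVP//B3LYP-D3(BJ)/def2-SVP in the gas phase goes down by 4.0 kcal/mol, from 34.4 kcal/mol to 30.4 kcal/mol.

Next I go to the transition states, one member at a time. Charges are IAO charges and bond orders are Wiberg bond orders in the IAO basis, at B3LYP-D3(BJ)/def2-SVP. The change sits on the ring, so I begin with the two bonds at the ring carbon, C7-N2 and C7-O5. Which has come further in the propanoyl member? At the transition state of the propanoyl member, C7-N2 is further along than C7-O5. And in the other member? C7-N2 is further along than C7-O5 at the transition state of the trifluoroacetyl member.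

Where on the path do these saddle points stand? The transition state is central in both members.

What about the charges on the reacting atoms, and how evenly the bonds change? The two members are about the same in the mean share of their change in bond order that the two forming and breaking bonds have made, the charge on C7, the charge on O5, the charge on N2 and the synchronicity, all at the transition state.

I move on to where each step ends. The reaction energy in electronic energy between the separate, relaxed molecules of the two sides at ωB97M-V/def2-TZVP//B3LYP-D3(BJ)/def2-SVP in the gas phase for the trifluoroacetyl member, -17.7 kcal/mol, is higher than that for the propanoyl member, -18.9 kcal/mol.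

One view remains: the two barriers from the method that gave the geometries. The barrier in electronic energy above the reactant at its lowest located minimum at B3LYP-D3(BJ)/def2-SVP in the gas phase for the propanoyl member, 33.7 kcal/mol, is higher than that for the trifluoroacetyl member, 30.2 kcal/mol.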